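In `FC(F)(F)O[C:5]1=[CH:2]CCC[C@@H:1]1[N:7]=[N+:8]=[N-:4]>>FC(F)(F)O[C:5]1=[CH:1]CCC[C@H:2]1[N:4]=[N+:8]=[N-:7]` one bond has to be made, N4-C2, and one has to be broken, N7-C1.

As drawn, from left to right, this step is a [3,3]-sigmatropic shift of an allylic azide (Winstein rearrangement).

The two sides of this step are mirror images of one molecule, which a drawing without stereo marks does not show: the step is degenerate.

The reactant is a six-membered carbon ring with one double bond in it, C5-C2. The three carbons C1, C5 and C2 make up the allylic unit. C5, its middle carbon, bears the trifluoromethoxy group through oxygen. C2, at one end of the unit, bears one hydrogen. C1, at the other end, is a stereocentre that bears one hydrogen and the azide group. The azide is attached through N7, its chain runs on through N8, and N4 is its free end. Three methylene groups link C1 and C2 along the rest of the ring.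

In the product, N4-C2 is the new bond, and C2 is now the stereocentre, bearing the azide through N4 and one hydrogen. N7 is now the free end of the azide. C1-C5 rises to a double bond, C5-C2 drops to a single bond, and C1 now bears one hydrogen alone.

Both barriers count from the reactant at its lowest located minimum, at B3LYP-D3(BJ)/def2-SVP in the gas phase, with geometries and harmonic frequencies of that level; in this class one molecule passes through the saddle point.

At absolute zero the vibrations still hold energy, the zero-point energy; its change up to the saddle point corrects the electronic barrier.

This step has an electronic barrier of 25.9 kcal/mol; with zero-point energy it stands at 24.7 kcal/mol: a correction of -1.2 kcal/mol.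

The class is counted over 141 steps: their median correction is -1.3 kcal/mol, and four in five of them fall between -1.6 kcal/mol and -1.1 kcal/mol; the step told here lies inside that range.

An estimate for a further step of the class: its electronic barrier with 1.3 kcal/mol taken off, give or take 0.3 kcal/mol; at least four counted steps in five bear that out.

Checked on this step itself: 24.6 kcal/mol from the rule, 24.7 kcal/mol from the calculation, a distance of 0.1 kcal/mol, inside the margin.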